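Ethanol, `C[CH2:5]O`, carries at C5 a methyl group, a hydroxyl group, the hydrogen H5 and one further hydrogen. Vinylhydrazine, `C=[CH:3][NH:4]N`, carries at C3 one hydrogen, N4 and a terminal methylene group joined by the double bond; N4 bears one hydrogen and a terminal amino group. The step as drawn is `C[CH2:5]O.C=[CH:3][NH:4]N>>C=[CH:3][CH:5](C)O.N[NH2:4]`. A carbon-carbon bond forms, a hydrogen-nitrogen bond forms, a carbon-hydrogen bond breaks and a carbon-nitrogen bond breaks: this step and the other members of its class, steps that start from two molecules, taken from a public data set and computed anew, share this pattern of bonds. The class takes in which changing bonds share an atom and leaves out all else in a structure; in size the members go up to 10 non-hydrogen atoms. The two bonds that break lie one in each molecule, and each new bond joins an atom of ethanol to an atom of vinylhydrazine. C5-H5 breaks and H5-N4 forms: H5 exchanges a bond to carbon for a bond to nitrogen. N4-C3 breaks and C5-C3 forms: C3 exchanges a bond to nitrogen for a bond to carbon. At the saddle point the reacting atoms C5, C3, N4 and H5 form a ring of four atoms, two of its sides being the bonds that break and two the bonds that form. The new carbon-carbon bond gives `C=[CH:3][CH:5](C)O`, in which C5 bears the methyl group, the hydroxyl group, one hydrogen and the vinyl group; the new bond to H5 gives hydrazine, `N[NH2:4]`, in which N4 bears two hydrogens and the amino group. One level throughout, B3LYP-D3(BJ)/def2-SVP, gas phase, geometries and harmonic frequencies included; in this class two molecules meet at the saddle point; each barrier is taken from the separated molecules. The energy that vibrations keep at absolute zero, the zero-point energy, differs between starting point and saddle point: that difference is added to the electronic barrier. This step's barrier is 78.1 kcal/mol in electronic energy and 77.7 kcal/mol with zero-point energy: a correction of -0.4 kcal/mol. Among 130 steps of this class the correction runs from -2.6 kcal/mol to -0.4 kcal/mol in four cases of five, with -1.6 kcal/mol as its median; the step told here lies at the upper end of that range. For a further step of the class: its electronic barrier less 1.6 kcal/mol, margin 1.2 kcal/mol: enough in at least four of five counted steps. What the median correction gives here, 76.5 kcal/mol, misses the computed 77.7 kcal/mol by 1.2 kcal/mol: inside the margin.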